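What stays the same in both reactions is the reacting core. I take it from the 4-pyridyl member: `C[C:2](C)(c1ccncc1)[C:9](=[O:4])[N-:7][Cl:1]`. C2 carries two methyl groups and the carbonyl carbon C9. C9 carries O4 and the nitrogen N7. N7 bears the negative charge and holds the chlorine Cl1.

Now the whole step as drawn: `C[C:2](C)(c1ccncc1)[C:9](=[O:4])[N-:7][Cl:1]>>C[C:2](C)(c1ccncc1)[N:7]=[C:9]=[O:4].[Cl-:1]`. I read off the changes. C2-N7 forms. C2-C9 breaks. N7-Cl1 breaks, and the chlorine leaves as an anion. C9-N7 rises to a double bond. Both reactions do all of this.

Now the one difference. The 4-pyridyl group on C2 gives way to a tert-butyl group: `CC(C)(C)[C:2](C)(C)[C:9](=O)[N-:7][Cl:1]`. That group stands directly on C2. C2 both gains a bond and loses one. The change sits on a reacting atom itself.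

My questions are plain. What does the swap do to the barrier? How do the bonds at C2 stand at each transition state? Where does each step end?

Energies come next, and I fix their ground. Unless something else is named, barriers are counted from the reactant at its lowest located minimum and given in electronic energy, in a conductor-like polarizable continuum model of water, at ωB97M-V/def2-TZVP//B3LYP-D3(BJ)/ma-def2-SVP (with p functions on hydrogen); the geometries were optimised in that medium too. Then the barrier. In the calculation, going from the 4-pyridyl member to the tert-butyl member lowers the barrier in electronic energy above the reactant at its lowest located minimum at ωB97M-V/def2-TZVP//B3LYP-D3(BJ)/ma-def2-SVP (with p functions on hydrogen) in a conductor-like polarizable continuum model of water by 1.5 kcal/mol, from 22.4 kcal/mol to 20.9 kcal/mol.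

Now I look inside each transition state. The bond orders are of Wiberg's kind, in the IAO basis and the charges are IAO charges, at B3LYP-D3(BJ)/ma-def2-SVP (with p functions on hydrogen). Where does it stand on the path? The transition state is central in both members.

The group stands on C2, and I begin there. The two bonds to ask about are C2-N7 and C2-C9. Which has come further in the tert-butyl member? C2-C9 is further along than C2-N7 at the transition state of the tert-butyl member.

Then N7-Cl1, the bond at the nitrogen end. How does it stand against the two bonds at C2? I take the 4-pyridyl member. At the transition state of the 4-pyridyl member, N7-Cl1 is further along than C2-N7. Also, at the transition state of the 4-pyridyl member, N7-Cl1 is further along than C2-C9. Now the tert-butyl member. At the transition state of the tert-butyl member, C2-N7 is less advanced than N7-Cl1. Also, at the transition state of the tert-butyl member, N7-Cl1 is further along than C2-C9.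

I set the two members side by side, bond by bond and atom by atom. Do the shares of change or the charges part them? The two members are about the same in the share of its change in bond order that C2-N7 has made, the share of its change in bond order that C2-C9 has made, the share of its change in bond order that N7-Cl1 has made, the charge on C2, the charge on C9, the charge on N7 and the charge on Cl1, all at the transition state.

Now the end of the path. I compare the products with the reactants. In the calculation, the reaction energy in electronic energy between the separate, relaxed molecules of the two sides at ωB97M-V/def2-TZVP//B3LYP-D3(BJ)/ma-def2-SVP (with p functions on hydrogen) in a conductor-like polarizable continuum model of water for the 4-pyridyl member, -37.4 kcal/mol, is higher than that for the tert-butyl member, -42.0 kcal/mol.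

One more look at the barriers, this time at the level of the geometries. There, the barrier in electronic energy above the reactant at its lowest located minimum at B3LYP-D3(BJ)/ma-def2-SVP (with p functions on hydrogen) in a conductor-like polarizable continuum model of water for the 4-pyridyl member, 13.7 kcal/mol, is higher than that for the tert-butyl member, 12.5 kcal/mol.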